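`O=C1N[CH2:9][CH2:7][O:1]1`

Notes to self on the bonds that have to be made and broken: C9-H7 forms, while C7-H7 breaks and C9-C7 breaks. C7-O1 is drawn single in the starting material and double in what comes out. Written out in full the step is `O=C1N[CH2:9][CH2:7][O:1]1>>O=C(N[CH3:9])[O+:1]=[CH-:7]`.

Reading the structures: `O=C1N[CH2:9][CH2:7][O:1]1` is a five-membered ring in which C9 carries the nitrogen and C7 carries O1. Cutting C9-C7 opens that ring. H7 leaves C7 and ends on C9, so C9 turns into a methyl group on nitrogen. C7 keeps one hydrogen and its link to O1, and the drawing of `[CH-:7]=[O+:1]C(=O)N[CH3:9]` puts a formal negative charge on C7 and a formal positive charge on O1. At the saddle point C9, C7 and H7 make up a three-membered ring of reacting atoms, and C7-O1 lies outside that ring.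

The saddle point and the minima on both sides were optimised at B3LYP-D3(BJ)/def2-SVP; the other levels are single points on those structures. Convention for the energies: what follows is electronic energy at B3LYP-D3(BJ)/def2-SVP in the gas phase wherever nothing else is named, with each barrier counted from the minimum at the reactant end of the path.

Questions to keep open while reading on. What does the dispersion term do to the barrier? What does leaving the geometry's own level for each of the two triple-zeta levels do to it? How high is the barrier at each level?

Dispersion term to begin with: at B3LYP-D3(BJ)/def2-SVP, in electronic energy, the D3(BJ) dispersion term moves the barrier, counted from the minimum at the reactant end of the path, by 0.4 kcal/mol, which counts as about the same.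

Next in line, in electronic energy in the gas phase, the change from B3LYP-D3(BJ)/def2-SVP to M06-2X/def2-TZVP//B3LYP-D3(BJ)/def2-SVP raises the barrier, counted from the minimum at the reactant end of the path, by 3.4 kcal/mol.

For the remaining level, in electronic energy in the gas phase, the change from B3LYP-D3(BJ)/def2-SVP to ωB97M-V/def2-TZVP//B3LYP-D3(BJ)/def2-SVP raises the barrier, counted from the minimum at the reactant end of the path, by 2.9 kcal/mol.

Now the barriers themselves, same order of levels. For the geometry's own level the calculation finds a barrier in electronic energy above the minimum at the reactant end of the path at B3LYP-D3(BJ)/def2-SVP in the gas phase that comes to 91.5 kcal/mol. With the dispersion term left out there is a barrier in electronic energy above the minimum at the reactant end of the path at B3LYP/def2-SVP//B3LYP-D3(BJ)/def2-SVP in the gas phase that comes to 91.9 kcal/mol. The third entry is a barrier in electronic energy above the minimum at the reactant end of the path at M06-2X/def2-TZVP//B3LYP-D3(BJ)/def2-SVP in the gas phase that comes to 94.9 kcal/mol. The fourth entry is a barrier in electronic energy above the minimum at the reactant end of the path at ωB97M-V/def2-TZVP//B3LYP-D3(BJ)/def2-SVP in the gas phase that comes to 94.4 kcal/mol.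

Reaction energies, kept apart from the barriers. The ring opening comes with a reaction energy of 72.7 kcal/mol in electronic energy between the minima at the two ends of the path at B3LYP-D3(BJ)/def2-SVP in the gas phase. Then comes a reaction energy of 72.2 kcal/mol in electronic energy between the minima at the two ends of the path at B3LYP/def2-SVP//B3LYP-D3(BJ)/def2-SVP in the gas phase. After that I have a reaction energy of 74.2 kcal/mol in electronic energy between the minima at the two ends of the path at M06-2X/def2-TZVP//B3LYP-D3(BJ)/def2-SVP in the gas phase. The list closes with a reaction energy of 73.6 kcal/mol in electronic energy between the minima at the two ends of the path at ωB97M-V/def2-TZVP//B3LYP-D3(BJ)/def2-SVP in the gas phase.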